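The question asks what happens in the step `CC[C:5]#[N+:7][O-:1].CN(C)[C:8]#[C:2]C>>CC[c:5]1[n:7][o:1][c:8](N(C)C)[c:2]1C`, and how its barrier stands between two kinds of calculation. In `CC[C:5]#[N+:7][O-:1]`, an ethyl group sits on C5, which is triply bonded to N7; N7 carries a formal positive charge, and O1, bonded to N7, carries a formal negative charge. In `C[C:2]#[C:8]N(C)C`, the triple bond C2-C8 has a dimethylamino group on C8 and a methyl group on C2.

As drawn, from left to right, this step is a 1,3-dipolar cycloaddition of a nitrile oxide to an alkyne.

Two bonds form. C5-C2 joins the carbon bearing the ethyl group to the alkyne carbon bearing the methyl group, and O1-C8 joins the oxygen to the alkyne carbon bearing the dimethylamino group. At the saddle point, C5, N7, O1, C8 and C2 form a ring of five atoms. C5-N7 drops to a double bond, and so does C2-C8. The new ring of the product `CC[c:5]1[n:7][o:1][c:8](N(C)C)[c:2]1C` holds O1, N7, C5, C2 and C8, with the ethyl group on C5, the methyl group on C2 and the dimethylamino group on C8; N7 and O1 carry no formal charge.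

Both barriers are electronic energies in the gas phase, counted from the complex of the two partners, on geometries from B3LYP-D3(BJ)/def2-SVP. This step's barrier is 21.5 kcal/mol at M06-2X/def2-TZVP and 19.6 kcal/mol at ωB97M-V/def2-TZVP: it moves by -1.9 kcal/mol. Computed alike, 37 steps of its class show a median move of -2.2 kcal/mol; eight of ten are found in the span from -3.4 kcal/mol to -1.4 kcal/mol: this step lies inside that span. For a next step of this class computed alike, add the class's median to its barrier at M06-2X/def2-TZVP and allow 1.2 kcal/mol either way for the barrier at ωB97M-V/def2-TZVP: eight of ten or more of the counted steps lay inside. Before anything is added, this step's two barriers stand 1.9 kcal/mol apart; adding the median gives 19.3 kcal/mol and leaves 0.3 kcal/mol: within the allowance. This step belongs to the 37 steps counted.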